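Two bonds have to be made in `CCC(=O)[N-:8][N+:6](C)=[CH2:4].c1csc([C:7]#[CH:9])c1>>CCC(=O)[N:8]1[N:6](C)[CH2:4][CH:9]=[C:7]1c1cccs1`: C4-C9 forms and N8-C7 forms. The step drawn here, read from left to right, is a 1,3-dipolar cycloaddition of an azomethine imine to an alkyne. The left side holds two molecules. The first is neutral overall and carries two formal charges on neighbouring nitrogens: N6 is positive and N8 is negative. N6 is double-bonded to C4, a methylene end, and also bears a methyl group. N8 bears a propanoyl group. The second molecule is a terminal alkyne on a thiophene ring: C7 is attached to the ring at the carbon next to sulfur, and C9 bears the alkyne's hydrogen. The right side holds one molecule, built around a five-membered ring that contains two adjacent nitrogens and one carbon-carbon double bond. C4-C9 joins the methylene end to the alkyne carbon that bears hydrogen, and N8-C7 joins the negative nitrogen to the alkyne carbon that bears the thiophene ring. C4-N6 drops to a single bond. C9-C7, a triple bond on the left, is a double bond on the right. The formal charges on N6 and N8 are absent from the right side, where both nitrogens are neutral. A single level serves throughout, B3LYP-D3(BJ)/def2-SVP in the gas phase, for geometries and harmonic frequencies too; each reaction energy is the difference between the separate, relaxed molecules of the two sides: what the product side has, less what the reactant side has; the class is one in which two molecules become one. This step's reaction energy is -62.2 kcal/mol in electronic energy and -58.1 kcal/mol with zero-point energy: a correction of +4.1 kcal/mol. Every vibration keeps some energy even at absolute zero, its zero-point energy; where two molecules join, part of their translation and rotation turns into new vibrations, which add to the product side's zero-point energy. Across all classes, over 22,029 computed steps in which two molecules become one (none larger than 28 non-hydrogen atoms), the median of the corrections is +4.5 kcal/mol and four in five fall between +3.4 kcal/mol and +5.6 kcal/mol; a step of an unknown class can go by this: add 4.5 kcal/mol to its electronic reaction energy, give or take 1.1 kcal/mol. That count is mostly of cycloadditions, though, and a whole class of any kind can lie outside its margin. Among 137 counted steps of this class the median correction is +4.4 kcal/mol; +4.0 kcal/mol to +4.7 kcal/mol holds four in five; this step lies inside that range. The class's rule gives a further step's reaction energy with zero-point energy as its electronic reaction energy plus 4.4 kcal/mol, give or take 0.4 kcal/mol, as far as that range reaches from the median; both margins are on the correction between the two kinds of energy, neither on the level's own error. For this step the coarser estimate is -57.7 kcal/mol, the computed value -58.1 kcal/mol: 0.4 kcal/mol away, inside the coarser rule's margin of 1.1 kcal/mol. By the class's rule the estimate is -62.2 kcal/mol plus 4.4 kcal/mol, or -57.8 kcal/mol: a gap of 0.3 kcal/mol to the computed -58.1 kcal/mol, inside that rule's margin of 0.4 kcal/mol; of the two the class's rule lands nearer.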